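The forecaster had the drawing and nothing else: it could see the two structures, the bonds that change and the method chosen, and it could see no number from the calculation. The step as drawn is `C/[N:6]=[C:9](\C)[O:7][C:1](=O)c1ccc(Cl)cc1>>C[N:6]([C:9](C)=[O:7])[C:1](=O)c1ccc(Cl)cc1`. As drawn, from left to right, this step is a Mumm rearrangement.

Reading the left side, C1 carries a carbonyl oxygen and the chlorophenyl ring and is bonded to O7. O7 sits on C9, which carries a methyl group and is doubly bonded to N6, and N6 carries the other methyl group. Going to the right side, N6-C1 forms and O7-C1 breaks. C9-O7 rises to a double bond, and C9-N6 drops to a single bond. The acyl group with the chlorophenyl ring has moved from oxygen to nitrogen within the one molecule.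

The forecaster reasoned that N6 would attack C1 while O7-C1 gave way in one move. The forecaster thought N6 would be a reasonably good nucleophile. The forecaster expected O7 to be a good leaving group because it would become the carbonyl oxygen on C9 as it departed. The forecaster judged that the product would lie clearly below the reactant in energy, with its two carbonyl groups sharing one nitrogen. Against that, the forecaster argued that the nitrogen would have to reach C1 at an awkward angle. With no catalyst on hand, the barrier should be a real one, though one that could still be crossed. On the geometry, the forecaster expected the forming N6-C1 bond to be longer than the breaking O7-C1 bond at the transition state, since bond formation should lag slightly behind the weakening of the ester linkage. The forecaster expected both bonds to stand at a similar stage of change, and it expected a central transition state despite the drop in energy.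

Now to the calculation. Between the two sides the path passes a saddle point with a single imaginary frequency of 374i cm-1. N6-C1 makes up 45% of the stretching of the two forming and breaking bonds in the imaginary mode, and O7-C1 makes up 55% of the stretching of the two forming and breaking bonds in the imaginary mode.

Next comes the energy, the first thing a chemist asks about. Unless something else is named, an energy here is an electronic energy at ωB97M-V/def2-TZVP on geometries from B3LYP-D3(BJ)/def2-SVP in the gas phase, and a barrier is counted from the reactant at its lowest located minimum. For the whole step the calculation has a reaction energy in electronic energy between the separate, relaxed molecules of the two sides at ωB97M-V/def2-TZVP//B3LYP-D3(BJ)/def2-SVP in the gas phase that comes to -14.1 kcal/mol. Getting over the saddle point costs a 22.1 kcal/mol barrier in electronic energy above the reactant at its lowest located minimum at ωB97M-V/def2-TZVP//B3LYP-D3(BJ)/def2-SVP in the gas phase. The blind forecast of 30.0 kcal/mol for the barrier in electronic energy above the reactant at its lowest located minimum at ωB97M-V/def2-TZVP//B3LYP-D3(BJ)/def2-SVP in the gas phase lies 7.9 kcal/mol over the calculated value.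

Then the geometry, one bond at a time. The new bond ends up as N6-C1 at 1.42 Å at the product end of the path. The optimised saddle point holds N6-C1 at 1.86 Å at the transition state. The forecast of 1.95 Å for N6-C1 is 0.09 Å longer than the calculated value and counts as a hit. The old bond starts out as O7-C1 at 1.40 Å at the reactant end of the path. The saddle point has O7-C1 at 1.74 Å at the transition state. The forecast of 1.75 Å for O7-C1 is 0.01 Å longer than the calculated value and counts as a hit.

How far have the bonds come? The bond orders are of Wiberg's kind, in the IAO basis and the charges are IAO charges, at B3LYP-D3(BJ)/def2-SVP. The saddle point carries a bond order of 0.45 for N6-C1 at the transition state and a bond order of 0.50 for O7-C1. Around C9 the same structure has a bond order of 1.27 for C9-O7 and a bond order of 1.56 for C9-N6. N6-C1 stands at 42% of its change in bond order, and O7-C1 stands at 46% of its change in bond order. On average the two forming and breaking bonds stand at 44% of their change in bond order, alongside a synchronicity of 0.96 at the transition state. The blind forecast that the transition state would be central holds: the transition state is central.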